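Start with what sits on the reacting atoms, and read it off this reaction as drawn: `CC(C)/[CH:3]=[S+:5]/[O-:2].c1cncc([C:8]#[CH:1])c1>>CC(C)[C@H:3]1[S:5][O:2][C:8](c2cccnc2)=[CH:1]1`. As drawn, from left to right, this step is a 1,3-dipolar cycloaddition of a sulfine (a thiocarbonyl oxide) to an alkyne.

What do you see on the left? The sulfine `CC(C)/[CH:3]=[S+:5]/[O-:2]` has a chain of three atoms: C3, S5 and O2. C3 carries one hydrogen and an isopropyl group, and a double bond joins it to S5. S5 carries the formal positive charge and O2 the formal negative charge, and S5 is the only neighbour of O2. And the alkyne `[CH:1]#[C:8]c1cccnc1`? Its triple bond joins C1 and C8. C1 is the terminal carbon and carries one hydrogen. C8 carries a pyridine ring, attached at a ring carbon with one further ring carbon between it and the ring nitrogen.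

Which atoms pair up? As drawn, C3 joins C1 and O2 joins C8, so you have two bonds that form: C3-C1 and O2-C8. What about the bonds already there? C3-S5 drops to a single bond. C1-C8, a triple bond in the alkyne, is a double bond in the product. S5-O2 is drawn as a single bond on both sides, and the formal charges on S5 and O2 are gone from the product.

What is new on the right? You now have a neutral five-membered ring, running C3, S5, O2, C8, C1. C3 is a stereocentre, bearing its hydrogen, its isopropyl group, S5 and C1. C8 bears the pyridine ring and O2, and C1 keeps its hydrogen.

Counted from the separated molecules; in this class two molecules meet at the saddle point; all at B3LYP-D3(BJ)/def2-SVP, geometries and harmonic frequencies too, as ideal gases at 298.15 K and 1 atm each. The Gibbs free energy of activation is the electronic barrier plus the changes in zero-point energy and thermal enthalpy, plus the entropy term, which is minus the temperature times the change in entropy. 9.5 kcal/mol in electronic energy, 22.0 kcal/mol in free energy: a correction of +12.5 kcal/mol. The entropy term alone comes to +12.1 kcal/mol: at the saddle point two molecules move as one unit, and free motion has turned into vibration. Four in five of 615 counted reactions of the class show a correction from +12.6 kcal/mol to +15.3 kcal/mol, median +13.8 kcal/mol; here it lies under that range. Adding 13.8 kcal/mol to the electronic barrier of each of these reactions gave the one in free energy to within 1.5 kcal/mol in at least four cases in five: the margin to keep. For this reaction the sum is 23.3 kcal/mol, the computed barrier 22.0 kcal/mol: a gap of 1.3 kcal/mol, inside the margin; the margin is the longer of that range's two sides from the median, so a reaction beyond the end nearer the median can still lie inside it. Oxidised sulfur needs a larger basis than def2-SVP. B3LYP-D3(BJ)/def2-SVP puts this step's electronic barrier too low: on the same geometries ωB97M-V/def2-TZVP gives 20.7 kcal/mol.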